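We begin with the ring in which the bonds change, and we draw it for the methyl member: `COC(=O)C[N+:4](=[CH2:9])[O-:6].C[CH:2]=[CH2:3]>>COC(=O)C[N:4]1[CH2:9][CH2:3][C@@H:2](C)[O:6]1`. Five atoms make up that ring at the transition state: C9, N4 and O6 of the dipole `[CH2:9]=[N+:4]([O-:6])CC(=O)OC`, and C2 and C3 of the alkene `[CH2:3]=[CH:2]C`. Two bonds form, C9-C3 and O6-C2, and they close the ring. C9-N4 drops to a single bond, and C3-C2 drops to a single bond. All four members share this change, and all four share the same dipole.

Now let us see what differs. Only the group on C2 varies. Beside the methyl alkene we write `[CH2:3]=[CH:2]C(F)(F)F` for the trifluoromethyl member, `[CH2:3]=[CH:2]OC` for the methoxy member and `[CH2:3]=[CH:2][Se]C` for the methylseleno member. The group sits directly on a reacting atom, the carbon that takes up O6, while C3 stays a bare methylene end throughout. In the product, here `COC(=O)C[N:4]1[CH2:9][CH2:3][C@H:2](OC)[O:6]1`, the group stays on the ring carbon bonded to O6.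

We can sort the members by the atom that joins the group to C2. That atom is carbon in the methyl and trifluoromethyl members, oxygen in the methoxy member and selenium in the methylseleno member. Do the barriers keep these pairs together, and how high is each climb?

We put our convention on the board: the level is ωB97M-V/def2-TZVP//B3LYP-D3(BJ)/def2-SVP in the gas phase, the energies are given in electronic energy and a barrier is counted from the separated molecules, unless something else is named. The members are compared by their endo transition states, and the exo ones are left out. In rising order of the barrier in electronic energy above the separated molecules at ωB97M-V/def2-TZVP//B3LYP-D3(BJ)/def2-SVP in the gas phase: the trifluoromethyl member, 8.6 kcal/mol, and the methoxy member, 9.0 kcal/mol, and the methylseleno member, 9.5 kcal/mol, about the same; the methyl member, 12.1 kcal/mol. That leaves us with a range of 3.5 kcal/mol between the lowest and the highest value of the barrier in electronic energy above the separated molecules at ωB97M-V/def2-TZVP//B3LYP-D3(BJ)/def2-SVP in the gas phase in the series.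

What else changes from member to member alongside the barrier? Let us take one quantity at a time, beginning with the reaction energy. In rising order of the reaction energy in electronic energy between the separate, relaxed molecules of the two sides at ωB97M-V/def2-TZVP//B3LYP-D3(BJ)/def2-SVP in the gas phase: the methoxy member, -42.5 kcal/mol; the methyl member, -38.3 kcal/mol, and the methylseleno member, -38.0 kcal/mol, and the trifluoromethyl member, -38.0 kcal/mol, about the same.

Now we step up to the saddle point itself, and one more convention goes on the board. Bond orders are Wiberg bond orders in the IAO basis and charges are IAO charges, at B3LYP-D3(BJ)/def2-SVP. The transition state is early in all four members.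

How long is the carbon-carbon bond that is forming, in each member? In rising order of the length of C9-C3 at the transition state: the methylseleno member, 2.11 Å, and the trifluoromethyl member, 2.13 Å, and the methoxy member, 2.14 Å, about the same; the methyl member, 2.19 Å.

And what about the bond that ends on the carbon bearing the group? The optimised structures have O6-C2 measuring 2.19 Å at the transition state of the methyl member and O6-C2 measuring 2.16 Å at the transition state of the trifluoromethyl member. Beside them we set O6-C2 measuring 2.27 Å at the transition state of the methoxy member and O6-C2 measuring 2.24 Å at the transition state of the methylseleno member.

We finish with the charges on the two atoms of that bond, starting at the carbon that carries the group. In rising order of the charge on C2 at the transition state: the methylseleno member, -0.23 e; the trifluoromethyl member, -0.15 e; the methyl member, -0.06 e; the methoxy member, 0.11 e. Its partner O6 comes next: in rising order of the charge on O6 at the transition state: the methoxy member, -0.50 e; the methyl member, -0.46 e, and the methylseleno member, -0.46 e, about the same; the trifluoromethyl member, -0.42 e.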